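`CC(C)(C)[C@H:9]([CH:4]=[CH2:2])[O:1][C:5](C)=[CH2:8]`

One group separates the two structures: C9 bears a tert-butyl group in `[CH2:2]=[CH:4][C@H:9]([O:1][C:5](=[CH2:8])C)C(C)(C)C` and an isobutyl group in `[CH2:2]=[CH:4][C@@H:9](CC(C)C)[O:1][C:5](=[CH2:8])C`. The remaining atoms are the same in both. O1 joins C9 to C5, C5 carries a methyl group and the methylene end C8, and C9 also holds C4, which is double-bonded to C2. In the step, C8-C2 forms and O1-C9 breaks, C5-O1 and C9-C4 each rise to a double bond, and C8-C5 and C4-C2 each drop to a single bond. The varied group stands directly on a reacting atom, C9, which loses its bond to O1.

What has to be known? How high is the barrier with each group? How far has the bond at C9 gone at the saddle point, and how far the new bond at the other end of the ring? Where does the step end?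

A sceptic wants the yardstick named: barriers are counted from the reactant at its lowest located minimum; unless something else is named they are given in electronic energy, in the gas phase, at ωB97M-V/def2-TZVP//B3LYP-D3(BJ)/def2-SVP. With the group on C9 as the one variable, going from the tert-butyl member to the isobutyl member lowers the barrier in electronic energy above the reactant at its lowest located minimum at ωB97M-V/def2-TZVP//B3LYP-D3(BJ)/def2-SVP in the gas phase by 3.1 kcal/mol, from 39.2 kcal/mol to 36.1 kcal/mol.

A difference of two energies leaves open what each transition state looks like. In the tert-butyl member the reacting atoms form a ring of six atoms in a boat; in the isobutyl member they form a ring of six atoms in a boat.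

The bond to ask about is O1-C9, at the carbon that carries the group. How does it stand against the new bond C8-C2? Judging that takes a definition: bond orders are Wiberg bond orders in the IAO basis and charges are IAO charges, at B3LYP-D3(BJ)/def2-SVP. At the transition state of the tert-butyl member, O1-C9 is further along than C8-C2, and at the transition state of the isobutyl member, O1-C9 is further along than C8-C2.

Do the two groups leave a mark on the progress of the bonds, on the charges at C8, O1, C9 and C2, or on how evenly the bonds change? The two members are about the same in the mean share of their change in bond order that the two forming and breaking bonds have made, the charge on C8, the charge on O1, the charge on C9, the charge on C2 and the synchronicity, all at the transition state.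

Where on the path does the saddle point stand? The transition state is central in both members.

And where does the step end? Set side by side, the reaction energy in electronic energy between the separate, relaxed molecules of the two sides at ωB97M-V/def2-TZVP//B3LYP-D3(BJ)/def2-SVP in the gas phase for the tert-butyl member, -15.6 kcal/mol, is higher than that for the isobutyl member, -18.9 kcal/mol.

Does the comparison of barriers hang on the method?

The barrier in electronic energy above the reactant at its lowest located minimum at B3LYP-D3(BJ)/def2-SVP in the gas phase for the tert-butyl member, 32.2 kcal/mol, is higher than that for the isobutyl member, 29.3 kcal/mol.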